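A: The bonds to account for in `O=[c:4]1[o:8][c:3](-c2ccc(F)o2)[n:2][s:7]1>>O=[C:4]=[O:8].Fc1ccc([C:3]#[N+:2][S-:7])o1` are C3-O8 and S7-C4: both break, and no new bond forms.

B: What does the drawing give us on the left?

A: The reactant ring has five atoms. Going round it, C4 joins O8, O8 joins C3, C3 joins N2, N2 joins S7, and S7 joins C4. C4 also carries an exocyclic oxygen, and C3 carries the fluorinated furan ring. The step drawn here, read from left to right, is a loss of carbon dioxide from a 1,3,4-oxathiazol-2-one to a nitrile sulfide.

B: And what else changes in the drawing?

A: C4-O8 rises to a double bond in the carbon dioxide. C3-N2 is double in the ring and triple on the right, where N2 carries a formal positive charge and S7 a formal negative one. The fluorinated furan ring stays on C3.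

B: Which measures do we follow along the path?

A: For the energies, barriers are counted from the minimum at the reactant end of the path; unless something else is named they are given in electronic energy, in the gas phase, at B3LYP-D3(BJ)/def2-SVP. Bond orders are Wiberg bond orders in the IAO basis.

B: Which atoms do we watch?

A: C3, O8, S7 and C4, with the two breaking bonds between them. 24% into the stretch of the path in which the bonds change, the electronic energy at B3LYP-D3(BJ)/def2-SVP in the gas phase stands at 27.6 kcal/mol above the minimum at the reactant end of the path; C3-O8 is 1.74 Å long (bond order 0.64), S7-C4 is 1.98 Å long (0.80).

B: Where does the transition state lie?

A: The transition state lies at 46% of the stretch of the path in which the bonds change.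

B: How high is the barrier there?

A: The climb comes out as a barrier in electronic energy above the minimum at the reactant end of the path at B3LYP-D3(BJ)/def2-SVP in the gas phase that comes to 35.3 kcal/mol. Beside it stands a barrier in electronic energy above the minimum at the reactant end of the path at ωB97M-V/def2-TZVP//B3LYP-D3(BJ)/def2-SVP in the gas phase that comes to 42.4 kcal/mol. The path runs in one stage.

B: Do C3-O8 and S7-C4 change together or one after the other?

A: Along the path C3-O8 changes before S7-C4.

B: Where along the stretch does each reach its midpoint?

A: C3-O8 is half changed at 31% of the stretch of the path in which the bonds change, and S7-C4 is half changed at 50% of that stretch.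

B: And at the transition state, how do the two compare?

A: At the transition state, C3-O8 is further along than S7-C4.

B: How far have the bond changes come there overall?

A: Judged by how far the bond changes have come at the transition state, 59% on average (under 40% early, over 60% late), the transition state is central; the per cent of the stretch says where it lies on the way, which is another measure.

B: What do C3-O8 and S7-C4 look like further on?

A: 99% into the stretch of the path in which the bonds change, the electronic energy at B3LYP-D3(BJ)/def2-SVP in the gas phase stands at 19.1 kcal/mol above the minimum at the reactant end of the path; C3-O8 is 2.51 Å long (bond order 0.02), S7-C4 is 2.67 Å long (0.10). Note that the point at 99% of that stretch is not the path's end: its energy stands 11.5 kcal/mol above the minimum at the product end of the path. The calculation finds a reaction energy in electronic energy between the minima at the two ends of the path at B3LYP-D3(BJ)/def2-SVP in the gas phase that comes to 7.6 kcal/mol. With the geometries unchanged, a better level, ωB97M-V/def2-TZVP, gives this step a reaction energy of +17.9 kcal/mol.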